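The reacting ends of `[CH:7]#[N+:9][CH2-:5]` carry hydrogen alone: C7 bears one hydrogen, C5 bears two, and N9 stands between them with no substituent of its own. The two alkyne carbons of `C[C:8]#[C:6]COC(C)=O` carry carbon groups: C8 bears a methyl group, and C6 bears a methylene whose oxygen belongs to an acetate ester. The reaction as drawn is `[CH:7]#[N+:9][CH2-:5].CC(=O)OC[C:6]#[C:8]C>>CC(=O)OC[C:6]1=[C:8](C)[CH2:5][N:9]=[CH:7]1`. The step drawn here, read from left to right, is a 1,3-dipolar cycloaddition of a nitrile ylide to an alkyne. In the drawn ylide, C7 is joined to N9 by a triple bond, N9 has a formal positive charge and C5 a formal negative charge. Two bonds form: C7-C6 joins the hydrogen-bearing carbon to the alkyne carbon with the ester side chain, and C5-C8 joins the methylene carbon to the alkyne carbon with the methyl group. The triple bond C6-C8 is drawn as a double bond on the right-hand side, and the triple bond from C7 to N9 likewise, and neither formal charge remains. The product `CC(=O)OCC1=C(C)CN=C1` contains a five-membered ring of four carbons and one nitrogen. Both barriers count from the separated molecules, at B3LYP-D3(BJ)/def2-SVP in the gas phase, with geometries and harmonic frequencies of that level; in this class two molecules meet at the saddle point. At absolute zero the vibrations still hold energy, the zero-point energy; its change up to the saddle point corrects the electronic barrier. This step's barrier is 6.9 kcal/mol in electronic energy and 8.1 kcal/mol with zero-point energy: a correction of +1.2 kcal/mol. Counted over 167 of the class's steps, the correction has a median of +0.9 kcal/mol; the middle four fifths reach from +0.5 kcal/mol to +1.2 kcal/mol; the step told here lies at the upper end of that range. Adding 0.9 kcal/mol to the electronic barrier of each of these steps gave the one with zero-point energy to within 0.4 kcal/mol in at least four cases in five: the margin to keep. 6.9 kcal/mol plus 0.9 kcal/mol makes 7.8 kcal/mol; computed: 8.1 kcal/mol; the gap, 0.3 kcal/mol, lies inside the margin.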